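Start with the bonds that have to be made and broken, and read their labels off `FC(F)(F)[C:6]([CH:3]=[C:10]=[O:7])=[O:2].C[C:1](C(F)F)=[O:8]>>C[C@@:1]1(C(F)F)[O:2][C:6](C(F)(F)F)=[CH:3][C:10](=[O:7])[O:8]1`. The step drawn here, read from left to right, is a [4+2] cycloaddition of an alpha-oxoketene with a carbonyl compound to a 1,3-dioxin-4-one. What do you have on the left? In the oxoketene `[O:7]=[C:10]=[CH:3][C:6](=[O:2])C(F)(F)F`, C10 is double-bonded to O7 and to C3; C3 bears one hydrogen and is joined to C6, and C6 carries O2 as a carbonyl oxygen and also the trifluoromethyl group. The carbonyl compound `C[C:1](=[O:8])C(F)F` is a ketone: C1 carries O8 as its carbonyl oxygen, a methyl group and a difluoromethyl group. What stands on the right? One molecule, `C[C@:1]1(C(F)F)[O:8][C:10](=[O:7])[CH:3]=[C:6](C(F)(F)F)[O:2]1`, a six-membered ring with two oxygen atoms in it. Walk round it from C1 and you meet O2, C6, C3, C10, O8, and then C1 again. Which bonds are new? O2-C1 forms and C10-O8 forms: two bonds, each joining an oxygen of one molecule to a carbon of the other. And which are gone? No pair of atoms comes apart. O2-C6 drops to a single bond, C3-C10 drops to a single bond, and C1-O8 drops to a single bond, while C6-C3 rises to a double bond. What do you find at the reacting atoms on the right? C1 has four single bonds, to O2, O8, the methyl group and the difluoromethyl group, and the drawing gives it a defined configuration. C10 is bonded to O8 in the ring and carries O7 as a carbonyl oxygen outside the ring. One set of geometries, optimised at B3LYP-D3(BJ)/def2-SVP, serves both levels; a reaction energy is the difference between the separate, relaxed molecules of the two sides; electronic energies in the gas phase are used throughout. From B3LYP-D3(BJ)/def2-SVP to B3LYP-D3(BJ)/def2-TZVP this step's reaction energy goes from -30.9 kcal/mol to -22.0 kcal/mol; that is a shift of +8.9 kcal/mol. Within the class, over 473 counted steps, the shift has a median of +7.6 kcal/mol, eight of ten from +6.4 kcal/mol to +9.2 kcal/mol; among those counted, this step lies inside that span. With a further step of this class in hand, the class's rule gives its reaction energy at B3LYP-D3(BJ)/def2-TZVP as the one at B3LYP-D3(BJ)/def2-SVP plus 7.6 kcal/mol, with a margin of 1.6 kcal/mol (how far the span above reaches from its median); what the margin covers is the shift's spread among the counted steps, not the error of either level. Worked on this step, -30.9 kcal/mol plus 7.6 kcal/mol makes -23.3 kcal/mol, against -22.0 kcal/mol at B3LYP-D3(BJ)/def2-TZVP, 1.3 kcal/mol away, inside the margin. On the same geometries the more reliable ωB97M-V/def2-TZVP gives this step a reaction energy of -28.9 kcal/mol.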